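Start with the reaction as drawn, and read off which groups sit on or next to the reacting atoms: `C[C:4]1=[C:7](Br)[C@@H:10]2[CH:6]=[CH:5][C@H:8]1[C:11](=O)[O:9]2>>O=[C:11]=[O:9].C[c:4]1[cH:8][cH:5][cH:6][cH:10][c:7]1Br`. As drawn, from left to right, this step is a retro-Diels-Alder loss of carbon dioxide from the bicyclic adduct of a 2-pyrone and an alkyne. What do you see on the left? You see a bicyclic lactone whose two bridgeheads, C8 and C10, each carry one hydrogen. Three bridges of two atoms join them. One bridge is the ester link: C11 is the carbonyl carbon, bonded to C8, and O9 is the ring oxygen, bonded to C10. The second bridge is the double bond between C5 and C6, with one hydrogen on each carbon. The third is the double bond between C4 and C7: C4 bears the methyl group and is bonded to C8, while C7 bears the bromine and is bonded to C10. Which bonds must go? C8-C11 breaks, and C10-O9 breaks. What is new on the right? O9-C11 rises to a double bond in carbon dioxide, and the six carbons C4, C5, C6, C7, C8 and C10 now form a benzene ring, in which C8 and C10 each bear one hydrogen. One level throughout, B3LYP-D3(BJ)/def2-SVP, gas phase, geometries and harmonic frequencies included; in this class one molecule passes through the saddle point; each barrier is taken from the reactant at its lowest located minimum. A barrier with zero-point energy is the electronic barrier plus the change in the energy that vibrations retain at absolute zero. This step's barrier: 15.3 kcal/mol in electronic energy, 13.4 kcal/mol with zero-point energy; the correction is -1.9 kcal/mol. The class is counted over 356 steps: their median correction is -1.7 kcal/mol, and four in five of them fall between -1.9 kcal/mol and -1.5 kcal/mol; the step told here lies at the lower end of that range. For a further step of the class: its electronic barrier less 1.7 kcal/mol, margin 0.2 kcal/mol: enough in at least four of five counted steps. On this step the rule predicts 13.6 kcal/mol, the calculation finds 13.4 kcal/mol, 0.2 kcal/mol away, inside the margin.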